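`C=C(NN)/[CH:5]=[N:3]\C.[OH2:1]`

Look first at what sits on the reacting atoms. C5 is an imine carbon: it carries one hydrogen and is joined to an alkene carbon that bears a hydrazinyl group and a terminal methylene group. N3, across the double bond from C5, carries a methyl group. The partner is one molecule of water, with O1 and H1 as its reacting atoms. The reaction as drawn is `C=C(NN)/[CH:5]=[N:3]\C.[OH2:1]>>C=C(NN)[CH2:5][N:3](C)[OH:1]`.

H1 goes to C5 and O1 goes to N3. So C5-H1 forms, N3-O1 forms, O1-H1 breaks and C5-N3 drops to a single bond. At the transition state the reacting atoms form a ring of four atoms.

From the structures the forecaster reasoned, mistakenly, that the hydrazinyl nitrogen would push electron density through the alkene into the imine (both sit on the same alkene carbon, so the donation goes to the terminal methylene carbon instead). It reasoned that N3 would then be the electron-rich end and that C5 would be a poor acceptor for the hydrogen. The forecaster concluded that this direction of addition would be electronically backward and that the barrier would be set by it. The forecaster argued that O1-H1 would be the weakest link. It reasoned that this bond would lengthen before C5 had acquired much of the hydrogen, so that O1-H1 would change before C5-H1. The forecaster judged that the product bonds would form only near the top and that the transition state would be late. The forecaster pictured neither an intermediate nor a shoulder, and it concluded that the path would run in one stage.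

The path itself comes next, from the calculation. Energies are given in electronic energy at B3LYP-D3(BJ)/def2-SVP in the gas phase, unless something else is named, and a barrier is counted from the complex of the two partners. The bond orders are of Wiberg's kind, in the IAO basis and the charges are IAO charges.

Where do the three bonds C5-H1, N3-O1 and O1-H1 stand on the climb? At 23% of the stretch of the path in which the bonds change the electronic energy at B3LYP-D3(BJ)/def2-SVP in the gas phase is 53.0 kcal/mol above the complex of the two partners, with C5-H1 at 1.69 Å (bond order 0.08), N3-O1 at 1.99 Å (0.17), O1-H1 at 0.97 Å (0.77).

How high is the top? The calculation finds a barrier in electronic energy above the complex of the two partners at B3LYP-D3(BJ)/def2-SVP in the gas phase that comes to 82.7 kcal/mol. Beside it stands a barrier in electronic energy above the complex of the two partners at ωB97M-V/def2-TZVP//B3LYP-D3(BJ)/def2-SVP in the gas phase that comes to 86.6 kcal/mol. Concerning the height, the blind forecast of 52.0 kcal/mol for the barrier in electronic energy above the complex of the two partners at B3LYP-D3(BJ)/def2-SVP in the gas phase lies 30.7 kcal/mol under the calculated value.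

Where on the stretch does the top lie? The transition state comes at 47% of the stretch of the path in which the bonds change. The blind forecast that the transition state would be late does not hold: judged by how far the bond changes have come, the transition state is central.

On the sequence of the bond changes, the forecast that O1-H1 would change before C5-H1 along the path stays open: the calculation does not settle it. Turning to the profile as a whole, the forecast that the path would run in one stage holds: the path runs in one stage.

Past the top, what has become of O1-H1 and N3-O1? At 75% of the stretch of the path in which the bonds change the electronic energy at B3LYP-D3(BJ)/def2-SVP in the gas phase is 62.1 kcal/mol above the complex of the two partners, with C5-H1 at 1.09 Å (bond order 0.87), N3-O1 at 1.87 Å (0.83), O1-H1 at 1.82 Å (0.06).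

The point at 75% of that stretch is not the path's end: its energy stands 36.5 kcal/mol above the minimum at the product end of the path. The step carries a reaction energy in electronic energy between the minima at the two ends of the path at B3LYP-D3(BJ)/def2-SVP in the gas phase that comes to 25.6 kcal/mol.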